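`FC(F)(F)[C:3]([CH:7]=[C:4]=[O:10])=[O:6].[CH2:1]=[O:2]>>FC(F)(F)[C:3]1=[CH:7][C:4](=[O:10])[O:2][CH2:1][O:6]1`

`C1CC1[C:3]([CH:7]=[C:4]=[O:10])=[O:6].[CH2:1]=[O:2]>>C1CC1[C:3]1=[CH:7][C:4](=[O:10])[O:2][CH2:1][O:6]1`

The pair shown is made of two reactions of a single class: each time, from left to right as drawn, a [4+2] cycloaddition of an alpha-oxoketene with a carbonyl compound to a 1,3-dioxin-4-one.

The trifluoromethyl member and the cyclopropyl member share their partner and their reacting atoms: formaldehyde brings C1 and O2, and the alpha-oxoketene brings C3, C7, C4, O6 and O10. On the left-hand side of each reaction stand two separate molecules. In the alpha-oxoketene, C3 carries the ketone oxygen O6 and is joined through C7 to the ketene carbon C4, which holds O10. On the right-hand side stands one molecule with a six-membered ring. The ring runs from C3 through C7, C4, O2, C1 and O6 back to C3. Two bonds are new on the right-hand side: O6-C1 and C4-O2. No bond breaks outright. O6-C3 drops to a single bond, C1-O2 drops to a single bond, C7-C4 drops to a single bond, and C3-C7 rises to a double bond. The one thing changed from member to member is the group on C3: a trifluoromethyl group in the trifluoromethyl member, a cyclopropyl group in the cyclopropyl member. On both sides that group is attached directly to C3, an atom whose bonds change. The new bond O6-C1 starts at an atom next to C3. The new bond C4-O2 lies beyond C7.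

In the solvent model no structure is relaxed again: reactants and products stand as optimised in the gas phase; the reaction energies compared are electronic ones, from the single level B3LYP-D3(BJ)/def2-SVP; both reaction energies are defined alike: the difference between the separate, relaxed molecules of the two sides, with the left-hand side subtracted; reaction energies are ranked with their signs, the more negative being the lower, and not ranked at 1.0 kcal/mol or less apart.

Taken in the gas phase, the reaction energy is -35.2 kcal/mol in the trifluoromethyl member's case and -35.6 kcal/mol in the cyclopropyl member's; the two differ by 0.4 kcal/mol: too close to call.

The trifluoromethyl member's reaction energy in a conductor-like polarizable continuum model of acetonitrile amounts to -34.0 kcal/mol, the cyclopropyl member's to -35.1 kcal/mol; the cyclopropyl member's reaction energy is the lower of the two, by 1.1 kcal/mol.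

The cyclopropyl member's reaction energy less the trifluoromethyl member's equals the energy of an exchange on paper, in which the cyclopropyl member's reaction runs forwards and the trifluoromethyl member's backwards.

The trifluoromethyl member's reaction energy shifts by +1.2 kcal/mol between the gas phase and the conductor-like model of acetonitrile; the cyclopropyl member's shifts by +0.5 kcal/mol: the difference goes from -0.4 kcal/mol to -1.1 kcal/mol, a change of 0.7 kcal/mol.

For this class the count runs over 824 pairs, which draw on 468 reactions: a pair's difference changes by a median of 0.5 kcal/mol, against 1.7 kcal/mol for a reaction energy alone, both as sizes; in eight pairs out of ten the change is 1.1 kcal/mol or less; a lower member can be named in the gas phase in 551 pairs: in the conductor-like model of acetonitrile the same member is lower in 502, the other in 1, and the call is too close in 48; the pairs counted for the class include this pair.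

Looking ahead to the next pair of this class, take the difference as it stands in the gas phase and use that value in the conductor-like model of acetonitrile: eight pairs out of ten stay within 1.1 kcal/mol; the ranking is kept in 502 of 551 ranked pairs; for a single reaction energy the median shift is 1.7 kcal/mol: at least twice a difference's 0.5 kcal/mol; whether the continuum model is right in itself, these counts do not say.

For this pair the rule is off by 0.7 kcal/mol, a miss within the 1.1 kcal/mol that covers eight pairs in ten; in the gas phase no lower member can be named, while in the conductor-like model of acetonitrile the cyclopropyl member lies lower.

How often such an estimate holds was counted on some computed cases of the class; for further cases it may hold less often.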